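`F/[CH:5]=[CH:7]/[CH:9]=[CH2:2].O=C1C=C(Br)C(=O)[CH:1]=[CH:3]1`

C2-C3 and C5-C1 are the two bonds I have to make in `F/[CH:5]=[CH:7]/[CH:9]=[CH2:2].O=C1C=C(Br)C(=O)[CH:1]=[CH:3]1>>O=C1C=C(Br)C(=O)[C@@H:1]2[C@H:5](F)[CH:7]=[CH:9][CH2:2][C@H:3]12`. Nothing has to break. C7-C5 drops to a single bond. C2-C9 drops to a single bond. C3-C1 drops to a single bond. C9-C7 rises to a double bond. A ring of six atoms closes through C1, C3, C2, C9, C7 and C5.

Now the partners. The dienophile is `O=C1[CH:3]=[CH:1]C(=O)C(Br)=C1` in both reactions. The diene is `[CH2:2]=[CH:9]/[CH:7]=[CH:5]/F` in the fluoro member and `[CH2:2]=[CH:9]/[CH:7]=[CH:5]/C` in the methyl member. Everything else is identical. The varied group sits on C5, the fluoro group in one member and the methyl group in the other. C5 is itself a reacting atom: it gains the new bond C5-C1. C2 is the methylene end of the diene and carries no group.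

I have three questions. How high is each barrier? What happens to C5-C1 at the transition state? Does the change at C5 reach C2-C3, at the other end of the diene?

The energies come first. What follows is electronic energy at ωB97M-V/def2-TZVP on geometries from B3LYP-D3(BJ)/def2-SVP in the gas phase wherever nothing else is named, with each barrier counted from the separated molecules. Going from the methyl member to the fluoro member raises the barrier in electronic energy above the separated molecules at ωB97M-V/def2-TZVP//B3LYP-D3(BJ)/def2-SVP in the gas phase by 2.7 kcal/mol, from 10.5 kcal/mol to 13.2 kcal/mol.

Now the two transition states. I take the bonds one at a time. I start with the bond that grows from the atom carrying the group. C5-C1 at the transition state of the fluoro member, 2.32 Å, is shorter than that bond at the transition state of the methyl member, 2.51 Å. Next I go to the other end of the diene. C2-C3 at the transition state of the fluoro member, 2.14 Å, is longer than that bond at the transition state of the methyl member, 2.00 Å. I set the two bonds side by side within each member. For the methyl member, C5-C1 at the transition state of the methyl member, 2.51 Å, is longer than C2-C3, 2.00 Å. For the fluoro member, C2-C3 at the transition state of the fluoro member, 2.14 Å, is shorter than C5-C1, 2.32 Å.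

Lengths are one measure, and I want bond orders as well. Bond orders are Wiberg bond orders in the IAO basis, at B3LYP-D3(BJ)/def2-SVP. How far has C5-C1 come? The share of its change in bond order that C5-C1 has made at the transition state of the methyl member, 24%, and that at the transition state of the fluoro member, 29%, are about the same. And C2-C3? The share of its change in bond order that C2-C3 has made at the transition state of the fluoro member, 39%, is smaller than that at the transition state of the methyl member, 48%. I can rank the pair for the methyl member: at the transition state of the methyl member, C5-C1 is less advanced than C2-C3.

Where do these saddle points stand on the path? The transition state is early in both members. Where does the step end? The reaction energy in electronic energy between the separate, relaxed molecules of the two sides at ωB97M-V/def2-TZVP//B3LYP-D3(BJ)/def2-SVP in the gas phase for the fluoro member, -45.5 kcal/mol, is lower than that for the methyl member, -42.4 kcal/mol.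

A second pair of barriers stands beside the first: the barrier in electronic energy above the separated molecules at B3LYP-D3(BJ)/def2-SVP in the gas phase for the methyl member, 2.9 kcal/mol, is lower than that for the fluoro member, 6.2 kcal/mol.

Does the C2-C3 distance go along with the barrier here?

In this pair the lower barrier in electronic energy above the separated molecules at ωB97M-V/def2-TZVP//B3LYP-D3(BJ)/def2-SVP in the gas phase goes with the shorter C2-C3 distance at the transition state.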